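In `C[B:8](C)[CH2:2]/[CH:6]=[CH:1]/c1ccc(C#N)cc1>>C[B:8](C)[C@@H:1](c1ccc(C#N)cc1)[CH:6]=[CH2:2]` the bond to be made is B8-C1 and the bond to be broken is B8-C2. The step drawn here, read from left to right, is a 1,3-borotropic shift of an allylboron compound. The reactant, `C[B:8](C)[CH2:2]/[CH:6]=[CH:1]/c1ccc(C#N)cc1`, is a neutral molecule with a three-coordinate boron atom, B8, which carries two methyl groups and the methylene carbon C2. C2 is bonded to C6 by a single bond, and C6 is joined to C1 by a double bond, drawn trans. C6 and C1 each bear one hydrogen. C1 also bears a benzene ring, and that ring has a cyano group at the position opposite its point of attachment. The carbons C2, C6 and C1 make up the allyl unit, with B8 on its methylene end, and C1 is the other end of that unit. Two further bonds change in the same step. C2-C6 rises to a double bond, and C6-C1 drops to a single bond. The two methyl groups stay on B8, and the substituted benzene ring stays on C1. B8 has three carbon neighbours on each side of the arrow, and both sides are neutral and hold the same atoms. In the product, `[CH2:2]=[CH:6][C@@H:1]([B:8](C)C)c1ccc(C#N)cc1`, the new boron-carbon bond joins B8 to C1, which now bears boron, hydrogen, the substituted benzene ring and C6 and is a stereocentre, drawn with one configuration; C2 is a terminal methylene group doubly bonded to C6. Gas phase, electronic energies, barriers from the reactant at its lowest located minimum; the geometries come from B3LYP-D3(BJ)/def2-SVP. 16.2 kcal/mol at B3LYP-D3(BJ)/def2-SVP, 13.4 kcal/mol at ωB97M-V/def2-TZVP: this step's barrier moves by -2.8 kcal/mol between the two. Eight of ten of the 49 steps of its class computed alike show a move between -2.9 kcal/mol and -0.7 kcal/mol, with a median of -1.6 kcal/mol: this step lies inside that span. In eight of ten or more of these steps the class's median, added to the barrier at B3LYP-D3(BJ)/def2-SVP, gave the barrier at ωB97M-V/def2-TZVP to within 1.3 kcal/mol: on a next step of the class computed alike allow for that much. On this step itself 16.2 kcal/mol with the median added gives 14.6 kcal/mol, 1.2 kcal/mol from the 13.4 kcal/mol at ωB97M-V/def2-TZVP: within that allowance; taken as it is, the barrier at B3LYP-D3(BJ)/def2-SVP misses that at ωB97M-V/def2-TZVP by 2.8 kcal/mol; this step is one of the 49 steps counted.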